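`c1cc(/[CH:5]=[CH:9]/[CH2:8][B:6]2OCCO2)ccn1`

A pyridine ring sits on C5 and a cyclic boronic ester on C8 in the reaction `c1cc(/[CH:5]=[CH:9]/[CH2:8][B:6]2OCCO2)ccn1>>c1cc([C@@H:5]([CH:9]=[CH2:8])[B:6]2OCCO2)ccn1`. As drawn, from left to right, this step is a 1,3-borotropic shift of an allylboron compound. Reactant and product are isomers, with one molecule on each side of the arrow. In the reactant, `[CH:9](=[CH:5]\c1ccncc1)/[CH2:8][B:6]1OCCO1`, the carbons C5, C9 and C8 form a chain of three. C5 carries one hydrogen and the pyridine ring, attached through the ring carbon opposite the nitrogen. C5 and C9 share a double bond, drawn trans, and C9 carries one hydrogen. C8 is a methylene group between C9 and the boron atom B6. B6 has three neighbours: C8 and two oxygens. A two-carbon bridge links these oxygens, so boron, both oxygens and both bridge carbons make up a five-membered ring. No atom in the molecule bears a formal charge. Four bonds change in the step. The B6-C5 bond forms and the B6-C8 bond breaks. C8-C9 rises to a double bond, and C9-C5 drops to a single bond. Boron exchanges one carbon neighbour for another and keeps both oxygens, and the pyridine ring and the five-membered ring take part in none of the drawn changes. The product, `[CH2:8]=[CH:9][C@@H:5]([B:6]1OCCO1)c1ccncc1`, has a new terminal vinyl group, made of C9 and C8, and C5 now bears four different groups: hydrogen, the pyridine ring, B6 and C9. C5 is thus a stereocentre, drawn with one configuration. Gas phase, electronic energies, barriers from the reactant at its lowest located minimum; the geometries come from B3LYP-D3(BJ)/def2-SVP. This step's barrier reads 41.7 kcal/mol at B3LYP-D3(BJ)/def2-SVP and 40.2 kcal/mol at ωB97M-V/def2-TZVP, a move by -1.5 kcal/mol. Its class, 131 steps computed alike, has a median of -1.6 kcal/mol for that change, with eight of ten from -2.9 kcal/mol to -0.5 kcal/mol: this step lies inside that span. For a next step of this class computed alike: add the class's median to the barrier at B3LYP-D3(BJ)/def2-SVP and allow for 1.3 kcal/mol: in eight of ten or more of these steps the sum lay that near the barrier at ωB97M-V/def2-TZVP. For this step the sum is 40.1 kcal/mol and the barrier at ωB97M-V/def2-TZVP 40.2 kcal/mol: 0.1 kcal/mol apart, within the allowance; with nothing added the two barriers lie 1.5 kcal/mol apart; this step is one of the 131 steps counted.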